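`O=c1o[cH:6][cH:1][cH:8][c:9]1C(F)(F)F.FC(F)(F)[C:2]#[CH:7]>>O=C1O[C@H:6]2[CH:1]=[CH:8][C@:9]1(C(F)(F)F)[CH:7]=[C:2]2C(F)(F)F`

`O=c1o[cH:6][cH:1][cH:8][c:9]1C(F)(F)F.CO[C:2]#[CH:7]>>CO[C:2]1=[CH:7][C@@:9]2(C(F)(F)F)C(=O)O[C@@H:6]1[CH:1]=[CH:8]2`

As drawn, from left to right, either reaction is a Diels-Alder reaction of a 2-pyrone with an alkyne.

The same pyrone goes into both flasks: a ring made of the ring oxygen, a carbonyl carbon and the carbons C6, C1, C8 and C9 in a row. C6 sits on the ring oxygen. C9 sits next to the carbonyl carbon and carries a trifluoromethyl group, in both reactions. The partner is a terminal alkyne each time, with C2 triple-bonded to C7 and one hydrogen on C7.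

The same two bonds form in both reactions, C9-C7 and C6-C2, and no bond breaks. Inside the old ring, C9-C8 and C1-C6 each drop to a single bond, and C8-C1 rises to a double bond. The alkyne's C7-C2 goes from triple to double.

One group differs, and it sits on C2. The trifluoromethyl member has a trifluoromethyl group there; the methoxy member has a methoxy group, attached through its oxygen. The changed group therefore stands directly on an atom that takes up a new bond, and next to C7, the other alkyne carbon.

Each product is a bridged lactone with C6 and C9 as bridgeheads. Three two-atom bridges link them: the carbonyl carbon with the ring oxygen, C1 with C8, and C2 with C7. The changed group stays on C2.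

The numbers compared are electronic energies in the gas phase; a gap is called only where it is larger than 1.0 kcal/mol; the geometries come from B3LYP-D3(BJ)/def2-SVP for both levels; a barrier means, for both members, the height above the separated molecules.

At B3LYP-D3(BJ)/def2-SVP one finds a barrier of 14.3 kcal/mol for the trifluoromethyl member and of 16.6 kcal/mol for the methoxy member; the trifluoromethyl member's is the lower by 2.3 kcal/mol.

The barriers at B3LYP-D3(BJ)/def2-TZVP are 19.0 kcal/mol for the trifluoromethyl member and 20.6 kcal/mol for the methoxy member; the gap is 1.6 kcal/mol, and the lower barrier is the trifluoromethyl member's.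

Between B3LYP-D3(BJ)/def2-SVP and B3LYP-D3(BJ)/def2-TZVP the two barriers move by +4.7 kcal/mol (the trifluoromethyl member) and +4.0 kcal/mol (the methoxy member); taken as the methoxy member's barrier less the trifluoromethyl member's, the gap is +2.3 kcal/mol at B3LYP-D3(BJ)/def2-SVP and +1.6 kcal/mol at B3LYP-D3(BJ)/def2-TZVP, a move of 0.7 kcal/mol.

Among 533 counted pairs that 315 reactions of the class form, by size, the median move is 3.7 kcal/mol for a barrier and 0.5 kcal/mol for a gap, and eight gaps of ten move by 1.0 kcal/mol or less; among the 344 pairs with a called gap at B3LYP-D3(BJ)/def2-SVP the order is the same at B3LYP-D3(BJ)/def2-TZVP for 296, the other way round for none and too close to call for 48; this pair is one of those counted.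

Where a further pair of the class comes in, the gap at B3LYP-D3(BJ)/def2-SVP carries over to B3LYP-D3(BJ)/def2-TZVP as it is, within 1.0 kcal/mol in eight cases of ten; a single barrier is another matter: its median move, 3.7 kcal/mol, is at least twice the gap's, 0.5 kcal/mol; the 1.0 kcal/mol comes from the spread of the gaps' moves and holds nothing of the error of either level.

Here the gap moves by 0.7 kcal/mol and so lies within the 1.0 kcal/mol that eight of ten keep; the order of the two holds, with the trifluoromethyl member the lower at B3LYP-D3(BJ)/def2-SVP as at B3LYP-D3(BJ)/def2-TZVP.

How often such an estimate holds was counted on some computed cases of the class; for further cases it may hold less often.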